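I start with the step as drawn: `OC[C@@H]1OC[C@H](n2cnc3ncnc([S@:1]([CH2:4][CH:8]=[CH2:9])=[O:7])c32)O1>>c12c(n([C@H]3CO[C@H](O3)CO)cn2)c([S:1][O:7][CH2:9][CH:8]=[CH2:4])ncn1`.

The forecaster thought the sulfoxide strongly polarised. It reasoned that the oxygen would be nucleophilic and that the bond from sulfur to the allylic carbon would be weak. It reasoned that no charges would need to be created from scratch. A cyclic array of electrons should ease the step. The forecaster judged the purine ring strongly electron-poor. That ring should weaken the bond to C4 slightly. It should also lower the barrier a little against a simple aryl sulfoxide. The remote dioxolane ring should matter little. The forecaster concluded with one figure for the barrier.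

Then the geometry. Bonds to sulfur should be long and soft, so C4-S1 should stretch readily at the saddle point. The forecaster expected C9-O7 to be long at the transition state and to be fairly advanced. It pictured a transition state leaning late. The forecaster concluded with one length for each of these two bonds.

I leave the forecast there and read the drawing myself. In the reactant S1 carries O7 and C4. In the product S1 carries O7, and O7 carries C9. C9-O7 forms. C4-S1 breaks. S1-O7 becomes a single bond. C8-C4 becomes double. C9-C8 turns into a single bond.

Read left to right, the step is a [2,3]-sigmatropic shift of an allyl sulfoxide.

I need an energy now. One convention comes with it: values are gas-phase electronic energy, counted from the path's first minimum, if nothing else is said. The source of geometries and energies is OrbMol v2, a neural network potential.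

How high is the step? The calculation arrives at a 19.9 kcal/mol barrier. The blind forecast of 20.0 kcal/mol for the barrier was 0.1 kcal/mol too high. The path was traced from a single initial conformer.

I note the overall balance of the step next: a reaction energy of -6.9 kcal/mol between the minima at either end.

Now I look inside the saddle point. The Wiberg bond orders come from GFN2-xTB. The three-carbon unit shows a bond order of 1.47 for C8-C4 at the saddle and a bond order of 1.47 for C9-C8. Sulfur and oxygen share a bond order of 1.66 for S1-O7.

I turn to the breaking bond, with a bond order of 0.37 for C4-S1. In the reactant I find C4-S1 measuring 1.84 Å at the start of the path. The saddle point has C4-S1 at 2.40 Å in the transition structure. The guess of 2.35 Å for C4-S1 turned out 0.05 Å too short.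

One bond remains, the forming one, with a bond order of 0.31 for C9-O7. In the product I find C9-O7 measuring 1.45 Å at the product end of the path. The saddle point has C9-O7 of length 2.06 Å in the transition state. The forecast of 2.05 Å for C9-O7 lay 0.01 Å too short. The potential imitates ωB97M-V in def2-TZVPD. The energy of the saddle point was lowered by three tenths of a kcal/mol, a correction fitted to DFT on similar steps. The gas-phase reaction energy does not settle the direction: in solution an allylic sulfoxide is usually more stable than its sulfenate, though less so with an electron-poor ring on sulfur.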